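In `Brc1ccc(-c2ccc[c:7]([N+:6]#[C-:9])c2)cc1>>Brc1ccc(-c2ccc[c:7]([C:9]#[N:6])c2)cc1`, C7-C9 forms. C7-N6 breaks in the same step. The step drawn here, read from left to right, is a rearrangement of an isocyanide to a nitrile. The reactant, `[C-:9]#[N+:6][c:7]1cccc(-c2ccc(Br)cc2)c1`, is a biphenyl: two benzene rings joined by one carbon-carbon single bond. One of these six-membered rings carries a bromine atom para to that link and otherwise bears hydrogens. The other ring carries the isocyano group meta to the link, and its remaining positions bear hydrogens. C7 is the ring carbon that holds this group. It is bonded to two neighbouring ring carbons and to N6, and it bears no hydrogen. N6 is bonded to C7 and to C9, and it carries the formal positive charge. C9 is the terminal atom of the group: its one neighbour is N6, to which it is joined by a triple bond as drawn, and it carries the formal negative charge. The two formal charges cancel, and the molecule as a whole is neutral. The group is attached to the ring through its nitrogen, and its carbon stands at the free end. Three atoms take part in the change: C7, N6 and C9. The bromine atom, the ring that bears it and the link between the rings stand outside the list of changing bonds. No other molecule appears on either side of the arrow. In the product, `[N:6]#[C:9][c:7]1cccc(-c2ccc(Br)cc2)c1`, C7-C9 is the new bond: C7 now bears C9, and N6 is the terminal atom, bonded to C9 alone. The ring now carries a cyano group, meta to the link, and neither atom of that group has a formal charge. B3LYP-D3(BJ)/def2-SVP for energies, geometries and harmonic frequencies alike, an ideal gas at 298.15 K and 1 atm; in this class one molecule passes through the saddle point, and barriers count from the reactant at its lowest located minimum. From electronic to Gibbs free energy a barrier adds three changes: zero-point energy, thermal enthalpy, and entropy times minus the temperature. In electronic energy 42.2 kcal/mol, in free energy 40.7 kcal/mol: this reaction's correction comes to -1.5 kcal/mol. Four in five of 192 counted reactions of the class show a correction from -1.9 kcal/mol to -1.3 kcal/mol, median -1.5 kcal/mol; here it lies inside that range. Among these reactions a correction of -1.5 kcal/mol brought the electronic barrier to the one in free energy, within a margin of 0.4 kcal/mol, in at least four cases in five. Here: 42.2 kcal/mol less 1.5 kcal/mol leaves 40.7 kcal/mol, against 40.7 kcal/mol computed: 0.0 kcal/mol apart, inside the margin.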